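Start with what you can read off the drawing, the groups on and next to the reacting atoms: `C=[C:7](/[C:8](C)=[CH:9]\O)[CH:4](C)[CH3:2]>>C[CH:4]=[CH2:2].C=[C:7]=[C:8](C)[CH2:9]O`. What changes in this step is this: a carbon-hydrogen bond forms, a carbon-carbon bond breaks, a carbon-hydrogen bond breaks, two carbon-carbon single bonds become double bonds and a carbon-carbon double bond becomes a single bond; the class of this step holds steps that start from one molecule, taken from two public data sets and computed anew, that share one pattern of such changes with it. In the steps of one class the same bonds change and the same ones share an atom; the members have at most 10 non-hydrogen atoms.

What is the reactant? It is one open-chain diene, and you can read along it. C9 carries a hydroxyl group and one hydrogen and is double-bonded to C8, which makes this end an enol. C8 bears a methyl group and is joined to C7. C7 carries a terminal methylene group through a double bond and is also bonded to C4. And C4? It is the central carbon of an isopropyl group: it bears one hydrogen and a methyl group, and C2 is its other methyl carbon. Which hydrogen takes part? H2, on C2. The C2-H2 bond breaks and the C9-H2 bond forms. C4-C7 breaks, so the one molecule becomes two. At the saddle point C2, H2, C9, C8, C7 and C4 form a ring of six atoms. C4-C2 rises to a double bond, which gives propene. C7-C8 rises to a double bond beside the methylene double bond at C7, which gives an allene. In that allene C8-C9 has dropped to a single bond, and C9 now bears the hydroxyl group and two hydrogens.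

Geometries from B3LYP-D3(BJ)/def2-SVP; on them electronic energies in the gas phase, barriers from the minimum at the reactant end of the path. Between B3LYP-D3(BJ)/def2-SVP and ωB97M-V/def2-TZVP this step's barrier moves by +5.9 kcal/mol: from 67.5 kcal/mol to 73.4 kcal/mol. Of its class 50 steps are computed alike: for them that move has a median of +6.9 kcal/mol, and eight of ten lie between +5.2 kcal/mol and +10.1 kcal/mol: this step lies inside that span. The barrier at ωB97M-V/def2-TZVP of a next step computed alike is estimated by its barrier at B3LYP-D3(BJ)/def2-SVP with the class's median added, give or take 3.2 kcal/mol: it held in eight of ten or more of these steps. Taken as it is, this step's barrier at B3LYP-D3(BJ)/def2-SVP misses the one at ωB97M-V/def2-TZVP by 5.9 kcal/mol; once the median is added the distance is 1.0 kcal/mol (the sum: 74.4 kcal/mol): within the allowance. This step belongs to the 50 steps counted.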